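Two bonds have to be made in `[CH:3]#[N+:9][CH2-:7].C/[CH:2]=[CH:1]\C1OCCO1>>C[C@H:2]1[CH2:7][N:9]=[CH:3][C@H:1]1C1OCCO1`: C3-C1 and C7-C2. In the ylide, C3 is the carbon of the triple bond and C7 the methylene end, with N9 between them. In the alkene, C1 carries the ring with two oxygens and C2 carries the methyl group. The C1-C2 double bond drops to a single bond. The product holds a new five-membered ring with one nitrogen in it, and a carbon-nitrogen double bond stands where the triple bond stood.

As drawn, from left to right, this step is a 1,3-dipolar cycloaddition of a nitrile ylide to an alkene.

For anyone planning this step, the number to ask for is the barrier. The saddle point and the minima on both sides were optimised at B3LYP-D3(BJ)/def2-SVP, and every other level here is a single point on those geometries. How high is the barrier at each level? How far apart do the levels put it for this one saddle point? And what does the whole step come to? Unless something else is named, an energy here is an electronic energy at B3LYP-D3(BJ)/def2-SVP in the gas phase and a barrier is counted from the separated molecules.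

Take the shifts level by level, each set against the geometry's own. The first level to look at keeps that basis set and leaves off the dispersion term. Set against B3LYP-D3(BJ)/def2-SVP, B3LYP/def2-SVP//B3LYP-D3(BJ)/def2-SVP raises the barrier, counted from the separated molecules, by 6.9 kcal/mol; both barriers are in electronic energy in the gas phase. The next one has another functional and another basis set. Set against B3LYP-D3(BJ)/def2-SVP, ωB97M-V/def2-TZVP//B3LYP-D3(BJ)/def2-SVP raises the barrier, counted from the separated molecules, by 2.9 kcal/mol; both barriers are in electronic energy in the gas phase. Two further levels share a functional and differ in basis set. Of these, the one with diffuse functions on its basis set comes first. Set against B3LYP-D3(BJ)/def2-SVP, ωB97X-D/6-311+G(d,p)//B3LYP-D3(BJ)/def2-SVP raises the barrier, counted from the separated molecules, by 3.2 kcal/mol; both barriers are in electronic energy in the gas phase. The other of the pair gives the last shift. Set against B3LYP-D3(BJ)/def2-SVP, ωB97X-D/def2-TZVP//B3LYP-D3(BJ)/def2-SVP raises the barrier, counted from the separated molecules, by 4.6 kcal/mol; both barriers are in electronic energy in the gas phase.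

Now the barriers themselves, which also bring in PBE0-D3(BJ)/def2-TZVP. One set of structures, the saddle point and the minima on both sides as optimised at B3LYP-D3(BJ)/def2-SVP, gives a barrier in electronic energy above the separated molecules in the gas phase of 4.4 kcal/mol at B3LYP-D3(BJ)/def2-SVP, 11.3 kcal/mol at B3LYP/def2-SVP, 5.4 kcal/mol at PBE0-D3(BJ)/def2-TZVP, 7.3 kcal/mol at ωB97M-V/def2-TZVP, 7.6 kcal/mol at ωB97X-D/6-311+G(d,p) and 9.0 kcal/mol at ωB97X-D/def2-TZVP.

Now the step as a whole, from the two starting molecules to the product ring. The calculation opens this account with a reaction energy that comes to -73.2 kcal/mol in electronic energy between the separate, relaxed molecules of the two sides at B3LYP-D3(BJ)/def2-SVP in the gas phase. Beside it stands a reaction energy that comes to -65.1 kcal/mol in electronic energy between the separate, relaxed molecules of the two sides at B3LYP/def2-SVP//B3LYP-D3(BJ)/def2-SVP in the gas phase. A third entry is a reaction energy that comes to -78.1 kcal/mol in electronic energy between the separate, relaxed molecules of the two sides at PBE0-D3(BJ)/def2-TZVP//B3LYP-D3(BJ)/def2-SVP in the gas phase. Then there is a reaction energy that comes to -78.3 kcal/mol in electronic energy between the separate, relaxed molecules of the two sides at ωB97M-V/def2-TZVP//B3LYP-D3(BJ)/def2-SVP in the gas phase. Next comes a reaction energy that comes to -78.8 kcal/mol in electronic energy between the separate, relaxed molecules of the two sides at ωB97X-D/6-311+G(d,p)//B3LYP-D3(BJ)/def2-SVP in the gas phase. The account closes with a reaction energy that comes to -76.2 kcal/mol in electronic energy between the separate, relaxed molecules of the two sides at ωB97X-D/def2-TZVP//B3LYP-D3(BJ)/def2-SVP in the gas phase.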